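A: Start with what the forecaster could see: the drawn structures, the bonds that change, the method and the medium. It saw no computed number. The reactant is `C=[C:5]([O:4]C)[C:2](C)=[C:6](N)N`, the product `C=[C:5]=[C:2](C)[C:6](N)(N)[O:4]C`.

B: Read the drawing for me.

A: The methoxy oxygen O4 sits on C5. C5 is joined to C2, and C2 to C6, which carries the two amino groups. In the step C5-O4 breaks and C6-O4 forms. C5 becomes the middle carbon of an allene, and C6 ends up with four single bonds.

B: Then O4, C5, C2 and C6 are the reacting atoms, a ring of four at the saddle point. What did the forecaster make of that?

A: The forecaster reasoned that a shift of this kind would be costly in an unpolarised molecule. It thought that the two amino groups would push electron density through C2 toward C5, and that the methoxy oxygen could act as a leaving group. Stretching the bond from C5 to oxygen should then give a cation spread over C6 and its nitrogens, paired with an oxygen resembling methoxide. The forecaster argued that this ionic character would bring the barrier down, while charge separation without a solvent should still cost energy.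

B: And the geometry?

A: The forecaster expected the product to lie above the reactant, since it would contain an allene and would give up the conjugation of the oxygen lone pair with the diene. It reasoned that this should push the transition state toward the product side. The breaking bond was expected to be the more stretched of the two, and the forming bond was guessed to be the shorter.

B: Now the calculation. Take the lengths, beginning with the new bond.

A: The optimised saddle point has C6-O4 at 2.13 Å at the transition state. The forecast of 2.02 Å for C6-O4 is 0.11 Å shorter than the calculated value and counts as a hit.

B: The bond that goes?

A: It starts with C5-O4 at 1.40 Å at the reactant end of the path, and the saddle point shows C5-O4 at 2.00 Å at the transition state. On that distance, the forecast of 2.20 Å for C5-O4 is 0.20 Å longer than the calculated value. The guess that the forming bond would be shorter than the breaking bond does not hold: at the saddle point it is the longer.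

B: How high is the climb? State the convention.

A: For the energies, what follows is electronic energy at ωB97M-V/def2-TZVP on geometries from B3LYP-D3(BJ)/def2-SVP in the gas phase wherever nothing else is named, with each barrier counted from the minimum at the reactant end of the path. The calculation finds a barrier in electronic energy above the minimum at the reactant end of the path at ωB97M-V/def2-TZVP//B3LYP-D3(BJ)/def2-SVP in the gas phase that comes to 62.8 kcal/mol. The blind forecast of 33.0 kcal/mol for the barrier in electronic energy above the minimum at the reactant end of the path at ωB97M-V/def2-TZVP//B3LYP-D3(BJ)/def2-SVP in the gas phase lies 29.8 kcal/mol under the calculated value.

B: What about the ends of the path?

A: Between them lies a 17.1 kcal/mol reaction energy in electronic energy between the minima at the two ends of the path at ωB97M-V/def2-TZVP//B3LYP-D3(BJ)/def2-SVP in the gas phase.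

B: How far have the two bonds come at the top? Define your terms.

A: Here by bond order is meant the Wiberg bond order in the IAO basis, by charge the IAO charge, at B3LYP-D3(BJ)/def2-SVP. In these terms C6-O4 has covered 29% of the way to its product bond order at the transition state, and C5-O4 has covered 65% of the way to its product bond order. Further, the two forming and breaking bonds have made 47% of their change in bond order on average.

B: Where on the path does the saddle point stand?

A: As to its position, the blind forecast that the transition state would be late does not hold: this is a central transition state.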